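`O=c1o[cH:3][cH:4][cH:5][cH:7]1.O=[N+]([O-])c1ccc([C:9]#[CH:8])cc1`

A ring oxygen on C3, a carbonyl carbon on C7 and an aryl ring on C9 are the groups at the reacting atoms of `O=c1o[cH:3][cH:4][cH:5][cH:7]1.O=[N+]([O-])c1ccc([C:9]#[CH:8])cc1>>O=C1O[C@H:3]2[CH:4]=[CH:5][C@@H:7]1[C:9](c1ccc([N+](=O)[O-])cc1)=[CH:8]2`. As drawn, from left to right, this step is a Diels-Alder reaction of a 2-pyrone with an alkyne. The pyrone `O=c1[cH:7][cH:5][cH:4][cH:3]o1` is a six-membered ring of five carbons and one oxygen. Its carbonyl carbon is bonded to the ring oxygen and to C7, and the ring oxygen is bonded to C3, so an ester linkage closes the ring between C3 and C7. As drawn, the remaining ring bonds are two carbon-carbon double bonds, C4-C3 and C7-C5, joined by the single bond C5-C4. Each of C3, C4, C5 and C7 carries one hydrogen. In the alkyne `[CH:8]#[C:9]c1ccc([N+](=O)[O-])cc1` the triple bond C9-C8 stands at the end of the chain: C8 carries one hydrogen, and C9 carries a phenyl ring with a nitro group at the para position. Two bonds form between the molecules. C7-C9 joins the carbon next to the carbonyl carbon to the alkyne carbon that bears the aryl ring, and C3-C8 joins the carbon next to the ring oxygen to the alkyne carbon that bears hydrogen. C4-C3 drops to a single bond, C7-C5 drops to a single bond, C5-C4 rises to a double bond, and C9-C8 drops to a double bond. The product `O=C1O[C@H:3]2[CH:4]=[CH:5][C@@H:7]1[C:9](c1ccc([N+](=O)[O-])cc1)=[CH:8]2` contains a new six-membered carbocycle of C3, C4, C5, C7, C9 and C8, spanned by the ester linkage. C3 now bears the ring oxygen, one hydrogen, C4 and C8; C7 bears the carbonyl carbon, one hydrogen, C5 and C9. Electronic energies in the gas phase, barriers from the separated molecules; both levels on geometries from B3LYP-D3(BJ)/def2-SVP. Between B3LYP-D3(BJ)/def2-SVP and ωB97M-V/def2-TZVP this step's barrier moves by +5.7 kcal/mol: from 17.2 kcal/mol to 22.9 kcal/mol. Its class, 163 steps computed alike, has a median of +4.7 kcal/mol for that change, with eight of ten from +4.0 kcal/mol to +7.1 kcal/mol: this step lies inside that span. In eight of ten or more of these steps the class's median, added to the barrier at B3LYP-D3(BJ)/def2-SVP, gave the barrier at ωB97M-V/def2-TZVP to within 2.4 kcal/mol: on a next step of the class computed alike allow for that much. For this step the sum is 21.9 kcal/mol and the barrier at ωB97M-V/def2-TZVP 22.9 kcal/mol: 1.0 kcal/mol apart, within the allowance; with nothing added the two barriers lie 5.7 kcal/mol apart; this step is itself among the 163 steps counted.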